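The bond to make in `C1CC(/[CH:1]=[CH:8]\[CH2:6][SiH3:5])C1>>C1CC([C@@H:1]([SiH3:5])[CH:8]=[CH2:6])C1` is Si5-C1, and the bond to break is Si5-C6. As drawn, from left to right, this step is a 1,3-silyl shift of an allylsilane.

The starting material is a cyclobutane with a three-carbon chain on one ring carbon. The ring has four carbons, and the ring carbon that carries the chain also bears one hydrogen. The chain runs C1, C8, C6. C1 is bonded to the ring and bears one hydrogen. C8 bears one hydrogen and is joined to C1 by the double bond, which is drawn cis: the ring and C6 stand on the same side of it. C6 is a methylene carbon that bears the silyl group. Si5 carries three hydrogens, and C6 is its one carbon neighbour. No atom carries a formal charge, and the equation as drawn has no second molecule.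

Si5 and C1 are not bonded in the starting material. C8 stands between C6 and C1, and Si5 is attached at the other end of the chain from C1. Si5-C1 forms and Si5-C6 breaks. C6-C8 rises to a double bond, and C8-C1 drops to a single bond. Every carbon-hydrogen and silicon-hydrogen bond stays in place, the cyclobutane stays intact, and both sides of the arrow hold the same atoms.

The new molecule has a vinyl group with a methylene end at C6, and C1 now bears a hydrogen, the silyl group, the cyclobutyl group and C8. Those four groups differ, so C1 is a stereocentre, drawn as one enantiomer. The starting material has no stereocentre.

Both barriers count from the reactant at its lowest located minimum, at B3LYP-D3(BJ)/def2-SVP in the gas phase, with geometries and harmonic frequencies of that level; in this class one molecule passes through the saddle point. The energy that vibrations keep at absolute zero, the zero-point energy, differs between starting point and saddle point: that difference is added. A correction of -1.2 kcal/mol leads from 51.4 kcal/mol in electronic energy to 50.2 kcal/mol with zero-point energy. Four in five of 145 counted reactions of the class show a correction from -1.3 kcal/mol to -0.9 kcal/mol, median -1.1 kcal/mol. What to try on a further reaction of the class: take off 1.1 kcal/mol, allow a margin of 0.2 kcal/mol; at least four cases in five stayed inside that. 51.4 kcal/mol less 1.1 kcal/mol leaves 50.3 kcal/mol; computed: 50.2 kcal/mol; the gap, 0.1 kcal/mol, lies inside the margin.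

How often such an estimate holds was counted on some computed cases of the class; for further cases it may hold less often.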